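Which bonds have to break and which have to form in `CC(=O)OCC[C@@:6]1(F)[N:1]=[N:3]1>>CC(=O)OCC[C:6]F.[N:1]#[N:3]`?

As drawn, from left to right, this step is a loss of dinitrogen from a diazirine to a carbene.

C6-N1 and C6-N3 are the two bonds that break. The product side holds no new bond between atoms that were apart: C6 ends up in one molecule, N1 and N3 in the other. N1-N3 is drawn double in the reactant and triple in the product.

What is the reactant? In `CC(=O)OCC[C:6]1(F)[N:1]=[N:3]1`, C6, N1 and N3 make up a three-membered ring, and C6 is its one carbon. Besides the two ring nitrogens, C6 carries a fluorine atom and a two-carbon chain, which gives it four neighbours. The chain ends at the single-bonded oxygen of an acetate ester.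

What stands on the product side? Two separate molecules. One is `CC(=O)OCC[C:6]F`, in which C6 has two neighbours, the fluorine atom and the chain. The other is `[N:1]#[N:3]`, dinitrogen, made up of N1 and N3.

Does either side carry a formal charge? Neither does, as drawn.

Each reaction energy is taken between the separate, relaxed molecules of the two sides; all energies are electronic energies in the gas phase; both levels are run on one set of geometries, from B3LYP-D3(BJ)/def2-SVP.

From B3LYP/def2-SVP to B3LYP-D3(BJ)/def2-SVP this step's reaction energy goes from 11.6 kcal/mol to 14.9 kcal/mol, a shift of +3.3 kcal/mol.

In this class, with 107 steps counted, the same change of level shifts the reaction energy by +3.3 kcal/mol in the median, by +2.5 kcal/mol to +4.5 kcal/mol in eight of ten; among those counted, this step lies inside that span.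

For a further step in this class, add 3.3 kcal/mol to its reaction energy at B3LYP/def2-SVP to estimate the one at B3LYP-D3(BJ)/def2-SVP; 1.2 kcal/mol is the margin, that span's farthest reach from its median; what the margin covers is the shift's spread among the counted steps, not the error of either level.

Worked on this step, 11.6 kcal/mol plus 3.3 kcal/mol makes 14.9 kcal/mol: the value at B3LYP-D3(BJ)/def2-SVP, to the tenth. B3LYP-D3(BJ)/def2-SVP puts this step's reaction energy too high: on the same geometries ωB97M-V/def2-TZVP gives +8.0 kcal/mol.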